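`C[Se@@:4](=[O:2])[CH2:1][CH2:8]c1cccc(C#N)c1`

Read from the structure as drawn, the selenium atom Se4 carries a methyl group, the oxygen O2 and the methylene carbon C1. Next to C1 stands C8, which bears the hydrogen H8 and a phenyl ring with a cyano group in the meta position. Drawn in full, the reaction is `C[Se@@:4](=[O:2])[CH2:1][CH2:8]c1cccc(C#N)c1>>C[Se:4][OH:2].N#Cc1cccc([CH:8]=[CH2:1])c1`. The step drawn here, read from left to right, is a selenoxide syn elimination. H8 passes from carbon to oxygen: H8-C8 breaks and H8-O2 forms. C1-Se4 breaks, Se4-O2 drops to a single bond, and C8-C1 rises to a double bond.

One saddle point lies between these two ends, and several numbers can be quoted for it. How high is the barrier in bare electronic energy? Where does it stand once other kinds of energy take its place? And what do other levels of theory give on the same geometries?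

Barriers are counted from the reactant at its lowest located minimum; unless something else is named they are given in electronic energy, in the gas phase, at ωB97M-V/def2-TZVP//B3LYP-D3(BJ)/def2-SVP. For this step the calculation gives a barrier in electronic energy above the reactant at its lowest located minimum at ωB97M-V/def2-TZVP//B3LYP-D3(BJ)/def2-SVP in the gas phase that comes to 24.1 kcal/mol.

Where does the saddle point stand once the zero-point energy enters? Here the step has a barrier in electronic energy with zero-point energy above the reactant at its lowest located minimum at ωB97M-V/def2-TZVP//B3LYP-D3(BJ)/def2-SVP in the gas phase that comes to 20.4 kcal/mol. The enthalpy of activation is the difference in enthalpy between saddle point and reactant, which takes in the zero-point energy, the thermal energy of the molecule and the pressure-volume term. For that kind of energy, the computed value is a barrier in enthalpy above the reactant at its lowest located minimum at ωB97M-V/def2-TZVP//B3LYP-D3(BJ)/def2-SVP in the gas phase that comes to 20.3 kcal/mol. The harmonic treatment of free energy comes next, with a barrier in free energy (harmonic, 1 atm) above the reactant at its lowest located minimum at ωB97M-V/def2-TZVP//B3LYP-D3(BJ)/def2-SVP in the gas phase that comes to 20.1 kcal/mol. The treatment of the low modes is a further choice, and it yields a barrier in free energy (low modes after Grimme, 1 atm) above the reactant at its lowest located minimum at ωB97M-V/def2-TZVP//B3LYP-D3(BJ)/def2-SVP in the gas phase that comes to 20.3 kcal/mol. What of the standard state? In the harmonic treatment, the alternative carries a barrier in free energy (harmonic, 1 M) above the reactant at its lowest located minimum at ωB97M-V/def2-TZVP//B3LYP-D3(BJ)/def2-SVP in the gas phase that comes to 20.1 kcal/mol. With the low modes after Grimme, the same choice carries a barrier in free energy (low modes after Grimme, 1 M) above the reactant at its lowest located minimum at ωB97M-V/def2-TZVP//B3LYP-D3(BJ)/def2-SVP in the gas phase that comes to 20.3 kcal/mol.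

The level of theory is the remaining variable on this path. On the geometries optimised at B3LYP-D3(BJ)/def2-SVP, the saddle point's and those of the minima on both sides, the barrier in electronic energy above the reactant at its lowest located minimum in the gas phase comes to 17.9 kcal/mol at B3LYP-D3(BJ)/def2-SVP, 19.8 kcal/mol at B3LYP/6-31G(d), 20.0 kcal/mol at B3LYP-D3(BJ)/def2-TZVP, 20.3 kcal/mol at PBE0-D3(BJ)/def2-TZVP and 24.1 kcal/mol at ωB97M-V/def2-TZVP. Each of three of these levels can also be set beside the level of the geometries. In electronic energy in the gas phase, the change from B3LYP-D3(BJ)/def2-SVP to B3LYP/6-31G(d)//B3LYP-D3(BJ)/def2-SVP raises the barrier, counted from the reactant at its lowest located minimum, by 1.9 kcal/mol. Next, in electronic energy in the gas phase, the change from B3LYP-D3(BJ)/def2-SVP to B3LYP-D3(BJ)/def2-TZVP//B3LYP-D3(BJ)/def2-SVP raises the barrier, counted from the reactant at its lowest located minimum, by 2.1 kcal/mol. Finally, in electronic energy in the gas phase, the change from B3LYP-D3(BJ)/def2-SVP to PBE0-D3(BJ)/def2-TZVP//B3LYP-D3(BJ)/def2-SVP raises the barrier, counted from the reactant at its lowest located minimum, by 2.4 kcal/mol.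

There remains the question of where the step leads. The path ends at `C[Se]O` and `C=Cc1cccc(C#N)c1`. The step has a reaction energy in electronic energy between the minima at the two ends of the path at B3LYP-D3(BJ)/def2-SVP in the gas phase that comes to -6.7 kcal/mol. It also has a reaction energy in electronic energy between the minima at the two ends of the path at ωB97M-V/def2-TZVP//B3LYP-D3(BJ)/def2-SVP in the gas phase that comes to -4.0 kcal/mol.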